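What could the forecaster see? Only the drawn structures, the list of bonds that change, the level and the medium. It saw no energy and no length of the calculation. I put myself in the same seat and read the drawing.

The reaction is `C=C[C:3]#[N:5].C=[CH:9][NH2:8]>>C=C/[C:3](=[N:5]/[CH:9]=C)[NH2:8]`. One reactant is `C=C[C:3]#[N:5]`, with a vinyl group on the cyano carbon C3. The other reactant is `C=[CH:9][NH2:8]`, with the amino nitrogen N8 on the vinyl carbon C9. The product is one molecule, `C=C/[C:3](=[N:5]/[CH:9]=C)[NH2:8]`. I go through the bonds one by one. N8-C3 forms. C9-N5 forms. N8-C9 breaks. In the drawing the triple bond C3-N5 drops to a double bond. The four reacting atoms N8, C3, N5 and C9 make a ring of four atoms at the transition state.

Now the forecast. The forecaster reasoned that a four-centre exchange of this kind should be costly. It argued that C9 would have to be shared between two nitrogens at once, and it thought that orbital overlap in the small ring would be poor. The forecaster judged that the groups would help only somewhat. It reasoned that the lone pair on N8 should make it a fair nucleophile toward C3. It mistakenly thought that a vinyl group on C9 could support some positive character at the migrating carbon; C9 is itself part of the vinyl group, so a charge there would be vinylic, not allylic. The forecaster pictured C9 sitting roughly between the two nitrogens, with the old bond stretched and the new one expected to be the longer of the two. It reasoned that bond making and bond breaking would be roughly balanced, so it expected a central transition state.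

I turn to the calculation, geometry before energy. The saddle point shows lengths of 1.51 Å for N8-C3 and 1.83 Å for C9-N5 and 1.67 Å for N8-C9 at the transition state. For the bond orders I need a convention: charges are IAO charges and bond orders are Wiberg bond orders in the IAO basis, at B3LYP-D3(BJ)/def2-SVP on the data set's geometries. The calculation gives a bond order of 0.86 for N8-C3 at the transition state, then a bond order of 0.55 for C9-N5 and a bond order of 0.70 for N8-C9. The former triple bond shows a bond order of 1.96 for C3-N5. On how far each has come: N8-C3 stands at 72% of its change in bond order, and N8-C9 stands at 40% of its change in bond order. For the third bond, C9-N5 stands at 47% of its change in bond order. As an overall figure, on average the three forming and breaking bonds stand at 53% of their change in bond order.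

Now I need energies, and a convention for them: barriers are counted from the separate reactants, each as the data set optimised it on its own; unless something else is named they are given in electronic energy, in the gas phase, at B3LYP-D3/TZVP. The RGD1 data set reports no path followed from this saddle point at a DFT level; it assigned the saddle point to this reaction with a trained classifier; the energies, at B3LYP-D3/TZVP, are the set's own, and the bond orders and charges are ours, at B3LYP-D3(BJ)/def2-SVP on the set's geometries. The calculation gives a barrier of 70.5 kcal/mol in electronic energy at B3LYP-D3/TZVP in the gas phase (above the separate reactants, each as the data set optimised it on its own). Between the two sides it gives a reaction energy in electronic energy at B3LYP-D3/TZVP in the gas phase (between the molecules of the two sides, each as the data set optimised it on its own) that comes to -11.9 kcal/mol. For the way back it gives an 82.4 kcal/mol reverse barrier in electronic energy at B3LYP-D3/TZVP in the gas phase (above the product as the data set optimised it on its own).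

I take the verdicts item by item. On the barrier: the blind forecast of 45.0 kcal/mol for the barrier in electronic energy at B3LYP-D3/TZVP in the gas phase (above the separate reactants, each as the data set optimised it on its own) came out 25.5 kcal/mol too low. On the bond from C9 to the nitrile nitrogen: the blind forecast of 2.05 Å for C9-N5 at the transition state came out 0.22 Å too long. On the bond from C9 to the amino nitrogen: the forecast of 1.80 Å for N8-C9 came out 0.13 Å too long, which counts as a hit. On the position of the saddle point: the blind forecast that the transition state would be central holds: the transition state is central.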